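Question: in the step `CC(C)(O)[C:8](O)([OH:2])[CH2:4]O>>O[CH3:4].CC(C)(O)[C:8](O)=[O:2]`, which bonds change, and how far does the barrier depend on the kind of calculation?

C4-H2 has to form, O2-H2 and C8-C4 have to break, and C8-O2 rises to a double bond. By its class are meant the steps of two public data sets, computed anew, that share its pattern of bonds formed, broken and changed in order between the same elements.

The single reactant, `CC(C)(O)[C:8](O)([OH:2])[CH2:4]O`, is a neutral geminal diol. C8 is drawn with four single bonds, two to oxygen and two to carbon. One of its oxygens is O2, which bears H2; the other is an unlabelled hydroxyl group. One carbon neighbour of C8 is C4, a methylene carbon with a hydroxyl group of its own. The other carbon neighbour bears two methyl groups and a hydroxyl group, and none of its bonds to those groups changes. Of the four hydroxyl groups in the reactant, the one at O2 is the one that reacts. C8-C4 is the one carbon-carbon bond on the list of changes, and its loss divides the molecule in two. H2 passes from O2 to C4, two atoms that are both bonded to C8 in the reactant. No second reactant is drawn, and no atom carries a formal charge on either side. At the saddle point the reacting atoms C8, O2, H2 and C4 form a ring of four atoms.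

Two neutral molecules stand on the product side. `[CH3:4]O` is methanol: C4 now bears three hydrogens, the former H2 among them, beside its hydroxyl group. `CC(C)(O)[C:8](=[O:2])O` is a carboxylic acid: C8 now bears the doubly bonded O2 and the remaining hydroxyl group, and has one carbon neighbour.

Gas phase, electronic energies, barriers from the minimum at the reactant end of the path; the geometries come from B3LYP-D3(BJ)/def2-SVP.

This step's barrier is 79.7 kcal/mol at M06-2X/def2-TZVP and 79.4 kcal/mol at ωB97M-V/def2-TZVP: it moves by -0.3 kcal/mol.

For that change the class's median is -0.3 kcal/mol over 194 steps computed alike; eight of ten lie between -1.2 kcal/mol and 0.0 kcal/mol; this step lies inside that span.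

Between M06-2X/def2-TZVP and ωB97M-V/def2-TZVP the class's median move is small, -0.3 kcal/mol: on a next step of this class computed alike it is the allowance that counts: 0.9 kcal/mol around the barrier at M06-2X/def2-TZVP with the median added, as in eight of ten or more of these steps.

For this step the sum is 79.4 kcal/mol and the barrier at ωB97M-V/def2-TZVP 79.4 kcal/mol: 0.0 kcal/mol apart, within the allowance; without the median added the miss is 0.3 kcal/mol; this step is one of the 194 steps counted.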